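A: Take what the forecaster had in front of it: the structures and the bonds that change, and no number of the calculation. The reaction as drawn is `[cH:5]1c2[nH]c(cc2c([c:3]([cH:8]1)Oc1c2n(ncn1)cc(c2C)C(OC)=O)F)C.[CH3:2]>>n1cnn2c(c(c(C(OC)=O)c2)C)c1O[C:3]1=C(F)c2cc([nH]c2[CH:5][C@@H:8]1[CH3:2])C`.

B: What can one read off that drawing?

A: The step is an addition of a small carbon radical to a carbon of a six-membered aromatic ring.

B: Which atoms take part?

A: C8 is a ring carbon bearing a hydrogen, bonded to C3 and to C5. C3 carries the ether oxygen, and C5 is another ring carbon with a hydrogen. C2 is the carbon of the methyl radical, and C8-C2 is the bond that forms. In the product, C8 is bonded to C2, C3, C5 and a hydrogen, and the radical is drawn on C5.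

B: How did the forecaster get from there to a barrier?

A: The forecaster reasoned that the new sigma bond would largely repay what the ring would give up. The forecaster judged that a simple benzene ring would be the yardstick. It argued that the fused indole should spread the spin of the adduct radical more widely, with help from the nitrogen lone pair and the pyrrole double bond. It also thought that the heteroaryl group on the oxygen should make the ring a little less electron-rich, which should suit the weakly nucleophilic methyl radical.

B: Did the oxygen beside the attacked carbon worry it?

A: The forecaster assumed that the substituent on that oxygen could turn away. It expected this barrier to be slightly below the benzene value.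

B: And the new bond?

A: The forecaster concluded that the transition state should be early, and that C8-C2 should stay long there.

B: Then on to the calculation. What stands behind its energies?

A: The zero is the isolated molecules, in gas-phase electronic energy. Behind the energies and structures stands OrbMol v2, which is a neural network potential.

B: What is the barrier?

A: The climb comes out as an 8.1 kcal/mol barrier. The blind forecast of 7.0 kcal/mol for the barrier came out 1.1 kcal/mol too low. The path began from one starting conformer.

B: And the energy of the whole step?

A: This step has a -18.9 kcal/mol reaction energy between the separate, relaxed molecules of both sides.

B: What do the ring bonds at C8 look like?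

A: The computation shows a C3-C8 length of 1.40 Å at the reactant end of the path, beside a C8-C5 distance of 1.38 Å at the reactant end. The saddle point shows C3-C8 measuring 1.42 Å in the transition structure, with C8-C5 measuring 1.41 Å at the saddle. The third pair is a C3-C8 distance of 1.50 Å at the path's product end and a C8-C5 distance of 1.50 Å at the end of the path.

B: And C8-C2 itself?

A: The optimised product has a C8-C2 distance of 1.54 Å at the path's end, and the saddle point shows C8-C2 at 2.20 Å at the transition state. The guess of 2.30 Å for C8-C2 ended up 0.10 Å too long. The potential imitates ωB97M-V in def2-TZVPD. To agree with DFT on steps of this kind, the energy of the separated reactants was raised by four tenths of a kcal/mol.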